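I start with what sits around the reacting carbons in `O=c1o[cH:7][c:3](-c2ccccc2)[cH:6][cH:5]1.[CH:1]#[CH:4]>>O=C1O[C@H:7]2[C:3](c3ccccc3)=[CH:6][C@@H:5]1[CH:1]=[CH:4]2`. C5 stands next to the ring carbonyl and C7 next to the ring oxygen. The phenyl group sits on C3, beside C7. C1 and C4 carry nothing but hydrogen. Two bonds form, C5-C1 and C7-C4, and the ring oxygen and carbonyl stay in place as a bridge. C6-C3 rises to a double bond. C5-C6 drops to a single bond. C3-C7 drops to a single bond. C1-C4 drops to a double bond.

The step drawn here, read from left to right, is a Diels-Alder reaction of a 2-pyrone with an alkyne.

The forecaster reasoned that the ring is a poor diene and that it would spend some stabilisation of its own on the way up. The forecaster thought the phenyl group on C3 would give no real help. The forecaster argued that acetylene would bring no group to set up a useful polarity. The forecaster concluded that the barrier should stand above that of an ordinary diene with an alkene. Two new single bonds should release plenty of energy. The forecaster expected the bridged product and the lost ring stabilisation to moderate that release.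

What follows is electronic energy at ωB97M-V/def2-TZVP on geometries from B3LYP-D3(BJ)/def2-SVP in the gas phase wherever nothing else is named, with each barrier counted from the separated molecules.

For this pair the calculation finds a barrier in electronic energy above the separated molecules at ωB97M-V/def2-TZVP//B3LYP-D3(BJ)/def2-SVP in the gas phase that comes to 21.4 kcal/mol.

The blind forecast of 28.0 kcal/mol for the barrier in electronic energy above the separated molecules at ωB97M-V/def2-TZVP//B3LYP-D3(BJ)/def2-SVP in the gas phase was 6.6 kcal/mol too high.

The complex of the two partners offers a second starting point, and from there the climb comes out as a barrier in electronic energy above the complex of the two partners at ωB97M-V/def2-TZVP//B3LYP-D3(BJ)/def2-SVP in the gas phase that comes to 25.2 kcal/mol. As for the distance between the two starting points, counted from the complex of the two partners the barrier in electronic energy at B3LYP-D3(BJ)/def2-SVP in the gas phase is 4.7 kcal/mol higher than counted from the separated molecules. The depth of the complex is no sharp number here: in a double-zeta basis close partners borrow each other's basis functions, and that lowers both the complex and the transition state by a few kcal/mol against the separated molecules.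

Next I keep the structures and change the method. Keeping the structures of the saddle point and of the minima on both sides as B3LYP-D3(BJ)/def2-SVP gave them, the barrier in electronic energy above the separated molecules in the gas phase is 17.6 kcal/mol at B3LYP-D3(BJ)/def2-SVP, 16.5 kcal/mol at B3LYP-D3(BJ)/6-31G(d), 14.7 kcal/mol at PBE0-D3(BJ)/def2-SVP, 16.6 kcal/mol at PBE0-D3(BJ)/def2-TZVP and 21.4 kcal/mol at ωB97M-V/def2-TZVP. Two of these can also be read as shifts. Set against B3LYP-D3(BJ)/def2-SVP, B3LYP-D3(BJ)/6-31G(d)//B3LYP-D3(BJ)/def2-SVP lowers the barrier, counted from the separated molecules, by 1.1 kcal/mol, both in electronic energy in the gas phase. Set against B3LYP-D3(BJ)/def2-SVP, PBE0-D3(BJ)/def2-SVP//B3LYP-D3(BJ)/def2-SVP lowers the barrier, counted from the separated molecules, by 2.9 kcal/mol, both in electronic energy in the gas phase.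

Continuum solvent comes last. Going from the gas phase to a conductor-like polarizable continuum model of toluene at B3LYP-D3(BJ)/def2-SVP, in electronic energy, moves the barrier, counted from the separated molecules, by 0.5 kcal/mol, which counts as about the same, and going from the gas phase to the SMD (solvation model based on density) continuum model of toluene at B3LYP-D3(BJ)/def2-SVP, in electronic energy, moves the barrier, counted from the separated molecules, by 0.2 kcal/mol, which counts as about the same. For the second solvent, going from the gas phase to a conductor-like polarizable continuum model of acetonitrile at B3LYP-D3(BJ)/def2-SVP, in electronic energy, moves the barrier, counted from the separated molecules, by 0.8 kcal/mol, which counts as about the same, and going from the gas phase to the SMD (solvation model based on density) continuum model of acetonitrile at B3LYP-D3(BJ)/def2-SVP, in electronic energy, moves the barrier, counted from the separated molecules, by 0.0 kcal/mol, which counts as about the same.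

That leaves where the step leads. The path has a reaction energy in electronic energy between the minima at the two ends of the path at ωB97M-V/def2-TZVP//B3LYP-D3(BJ)/def2-SVP in the gas phase that comes to -37.9 kcal/mol. The step also has a reaction energy in electronic energy between the minima at the two ends of the path at B3LYP-D3(BJ)/def2-SVP in the gas phase that comes to -35.6 kcal/mol. The two sides show a reaction energy in electronic energy between the separate, relaxed molecules of the two sides at ωB97M-V/def2-TZVP//B3LYP-D3(BJ)/def2-SVP in the gas phase that comes to -41.7 kcal/mol.

The blind forecast of -30.0 kcal/mol for the reaction energy in electronic energy between the separate, relaxed molecules of the two sides at ωB97M-V/def2-TZVP//B3LYP-D3(BJ)/def2-SVP in the gas phase was 11.7 kcal/mol too high.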